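How far along its path does the saddle point of the step `C1C[N+:5]([O-:7])=[CH:8]C1.CC[C:6](C(F)F)=[O:9]>>CC[C@@:6]1(C(F)F)[O:7][N:5]2CCC[C@@H:8]2[O:9]1` lie, and where does that position stand among the steps of its class?

The bonds to be made are C8-O9 and O7-C6, while C8-N5 drops to a single bond and O9-C6 drops to a single bond. The step drawn here, read from left to right, is a 1,3-dipolar cycloaddition of a nitrone to a carbonyl group.

One reactant is the cyclic nitrone `[O-:7][N+:5]1=[CH:8]CCC1`. Its ring has five atoms: N5, C8 and three methylene groups. N5 carries a formal positive charge and is bonded to three atoms: O7, C8 and a ring methylene group. O7 carries a formal negative charge and is bonded to N5 alone. The double bond between C8 and N5 lies in the ring. C8 bears one hydrogen and is bonded to a ring methylene group. The three atoms O7, N5 and C8 thus form a chain with N5 in the middle, and its two ends, O7 and C8, are the atoms that gain new partners.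

The other reactant is the ketone `CC[C:6](=[O:9])C(F)F`. Its carbonyl carbon C6 is double-bonded to O9 and carries two different groups, an ethyl group and a difluoromethyl group. Both fluorine atoms stand on the carbon attached directly to C6, and C6 itself bears no hydrogen.

The pairing runs crosswise: the oxygen end of the nitrone, O7, bonds to the carbonyl carbon C6, and the carbon end of the nitrone, C8, bonds to the carbonyl oxygen O9. The saddle point of this step has the exo shape.

The product has two rings of five atoms each, and they share one bond, C8-N5. The new ring runs from C6 through O7, N5, C8 and O9 back to C6. C6 now carries the ethyl group, the difluoromethyl group, O7 and O9. C8 carries its hydrogen, N5, O9 and a ring methylene group. Both C6 and C8 are drawn as stereocentres. The product has no double bond and no formal charge.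

A bond's progress is the share made of its change in Wiberg bond order from end to end of the path; the energies, electronic, in the gas phase, at B3LYP-D3(BJ)/def2-SVP, count from the complex of the two partners. The barrier comes to 12.4 kcal/mol, the reaction energy to -4.9 kcal/mol. The saddle point has C8-O9 at 1.97 Å (bond order 0.37) and O7-C6 at 1.74 Å (bond order 0.56). The 31 steps of its class, computed alike, have a median of 47% for how far the two forming bonds have come at the saddle point, and eight of ten lie between 44% and 49%; here it is 49% on the mean: this step lies at the upper edge of that span, within a point of its end. Up to a reaction energy of -6.6 kcal/mol, their median, these steps make up the more downhill half, with saddle points at a median of 46%; the other half at 47%: within a point of each other: in this class the two halves do not part; this step is of the less downhill half. Three classes computed alike, in the order of their median reaction energies, each with that median and with the median of how far the bonds have come at its saddle points: 33 steps of the kind a transfer of two hydrogens from a dihydroarene to an alkene, drawn as one step: -39.0 kcal/mol, 40%; 62 steps of the kind a gas-phase addition of the O-H bond of a single water or alcohol molecule across a carbonyl oxide: -31.1 kcal/mol, 27%; this step's own class, 31 steps: -6.6 kcal/mol, 47%. A next step of this step's class has 3 points to allow for around the class's median: eight of ten or more of its steps keep within that.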